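Which bonds change in the step `CC(=O)c1cc[c:7]([O:1]/[C:2](C(F)(F)F)=[N:3]/C)cc1>>CC(=O)c1cc[c:7]([N:3](C)[C:2](C(F)(F)F)=[O:1])cc1`, what stands at the reacting atoms, and what barrier does the calculation give? As drawn, from left to right, this step is a Chapman rearrangement.

C7-N3 has to form and C7-O1 has to break; in the same step O1-C2 rises to a double bond and C2-N3 drops to a single bond. The reactant is one neutral molecule, and all four changes lie inside it, among the atoms C7, O1, C2 and N3. The step has one reactant and one product, with nothing added and nothing lost. The six-membered carbon ring of the reactant bears two groups, para to each other. One is an acetyl group, and its carbonyl lies outside the list of bonds that change. The other is the oxygen O1, the link between the ring carbon C7 and C2. C7 carries no hydrogen: its three neighbours are two ring carbons and O1. C2 also has three neighbours and no hydrogen: O1, the carbon of a trifluoromethyl group, and N3, to which it is drawn with a double bond. N3 has two neighbours, C2 and the carbon of a methyl group. The methyl group stays on N3 through the step, the trifluoromethyl group stays on C2, and the acetyl group stays on its ring carbon. New in the product are the C7-N3 bond and a carbon-oxygen double bond between C2 and O1; N3 now bears three carbons, C7, C2 and the methyl carbon, and C2 bears O1, N3 and the trifluoromethyl group.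

Counted from the reactant at its lowest located minimum: electronic energies, gas phase, geometries from B3LYP-D3(BJ)/def2-SVP throughout. This step's barrier reads 41.8 kcal/mol at B3LYP-D3(BJ)/def2-SVP and 40.3 kcal/mol at B3LYP-D3(BJ)/def2-TZVP, a move by -1.5 kcal/mol. Among the 117 steps of its class computed alike the median move is -0.5 kcal/mol; between -1.8 kcal/mol and +0.1 kcal/mol lie eight of ten: this step lies inside that span. The class's median move, -0.5 kcal/mol, is small: what counts on a next step of this class computed alike is the allowance: the barrier at B3LYP-D3(BJ)/def2-SVP with the median added came within 1.3 kcal/mol of the barrier at B3LYP-D3(BJ)/def2-TZVP in eight of ten or more of these steps. For this step the sum is 41.3 kcal/mol and the barrier at B3LYP-D3(BJ)/def2-TZVP 40.3 kcal/mol: 1.0 kcal/mol apart, within the allowance; without the median added the miss is 1.5 kcal/mol; this step is one of the 117 steps counted.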